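Student: What happens when the trifluoromethyl radical meets the six-membered ring of this substrate?

Tutor: How close does the radical carbon come to the ring at the transition state, and what does that cost? Look at the step as drawn: `Cc1cc(c2cc(C(=O)NC3CN(C3)c3c(F)c(n[cH:2][cH:9]3)F)ccc2n1)C.F[C:5](F)F>>c1(C)nc2ccc(C(=O)NC3CN(C3)C3=C(C(=N[CH:2][C@@H:9]3[C:5](F)(F)F)F)F)cc2c(c1)C`

The drawing shows an addition of a small carbon radical to a carbon of a six-membered aromatic ring.

Now read the labels. C5 is the radical carbon, and it bears three fluorines. C9 is a ring carbon with one hydrogen. Its neighbours are C2 and the ring carbon that carries the amine nitrogen. C2 also bears one hydrogen, and it stands next to the ring nitrogen. The two fluorines of the ring sit on the two carbons between that amine-bearing carbon and the ring nitrogen.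

One new bond appears in the drawing, C9-C5, and no bond breaks. C9-C2 turns into a single bond, and the product is drawn with its unpaired electron on C2.

That leaves two questions about the geometry. How short is the new bond at the saddle point? And how much has the ring bond changed there?

Take the ring bond alone: the computation gives C9-C2 of length 1.38 Å in the path's first minimum. The optimised saddle point has C9-C5 of length 2.17 Å at the saddle, together with C9-C2 of length 1.41 Å at the saddle point. The opposite side of this step has a C9-C5 length of 1.54 Å at the path's end and a C9-C2 distance of 1.51 Å at the path's product end.

Now, how high is the climb?

A neural network potential named OrbMol v2 yielded both geometries and energies. For the energies, barriers start from the separate molecules, in gas-phase free energy (low modes after Grimme, 298 K, 1 atm). This addition has a 14.5 kcal/mol barrier. One initial conformer lies behind the barrier.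

And where do the two sides lie against each other? The step comes with a reaction energy of -7.1 kcal/mol, between the isolated, relaxed molecules of both sides. The potential aims to copy ωB97M-V in def2-TZVPD. A shift fitted to DFT on steps of this kind raised the energy of the separated reactants by four tenths of a kcal/mol.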